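Two nitro compounds meet the same alkene, methyl vinyl ether, `CO[CH:9]=[CH2:2]`. On that alkene the methoxy group sits on C9, and C2 is a methylene end. In one nitro compound, `FC(F)(F)[N+:5](=[O:4])[O-:3]`, N5 carries the trifluoromethyl group. In the other, `COC(=O)[N+:5](=[O:4])[O-:3]`, N5 carries the methoxycarbonyl group. That group is the one change. It stands directly on N5, the atom that holds O3 and O4, and these two oxygens are the atoms that reach the alkene.

Which bonds are involved? The drawn reaction `FC(F)(F)[N+:5](=[O:4])[O-:3].CO[CH:9]=[CH2:2]>>CO[C@@H:9]1[O:3][N:5](C(F)(F)F)[O:4][CH2:2]1` has O4-C2 forming and O3-C9 forming, while C2-C9 drops to a single bond and O4-N5 drops to a single bond. The new ring holds five atoms: N5, O4, C2, C9 and O3.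

What should the group on N5 do to the barrier? The forecaster reasoned that the barrier would depend mainly on how low the empty orbital of the nitro unit would sit and on how easily N5 would turn pyramidal. The trifluoromethyl group was expected to drain the nitro unit by induction, with no conjugation to give up. The methoxycarbonyl group was expected to act largely through conjugation with the nitro unit, and that conjugation should be partly lost as N5 bends. The forecaster concluded that the trifluoromethyl member would have the lower barrier, and it judged how wide the gap between the two would be.

Unless something else is named, an energy here is an electronic energy at ωB97M-V/def2-TZVP on geometries from B3LYP-D3(BJ)/def2-SVP in the gas phase, and a barrier is counted from the separated molecules. For the order of the two barriers, the blind forecast that the trifluoromethyl member would have the lower barrier holds: the barrier in electronic energy above the separated molecules at ωB97M-V/def2-TZVP//B3LYP-D3(BJ)/def2-SVP in the gas phase for the methoxycarbonyl member, 23.4 kcal/mol, is higher than that for the trifluoromethyl member, 20.8 kcal/mol. From one member to the other, the barrier in electronic energy above the separated molecules at ωB97M-V/def2-TZVP//B3LYP-D3(BJ)/def2-SVP in the gas phase of the methoxycarbonyl member lies 2.6 kcal/mol above that of the trifluoromethyl member. The width of the gap: the blind forecast of 3.0 kcal/mol for the gap by which the trifluoromethyl member would lie below the other, both barriers taken in electronic energy above the separated molecules at ωB97M-V/def2-TZVP//B3LYP-D3(BJ)/def2-SVP in the gas phase, came out 0.4 kcal/mol too large, which counts as a hit.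

Now the transition states. The calculation has an exo transition state for each member, with the reacting atoms in a ring of five atoms. The bonds to ask about are the two new ones at the oxygens of N5, O4-C2 and O3-C9. How far has each come in each member, and how evenly do they change? Bond orders are Wiberg bond orders in the IAO basis, at B3LYP-D3(BJ)/def2-SVP. The two members are about the same in the mean share of their change in bond order that the two forming bonds have made, the share of its change in bond order that O4-C2 has made, the share of its change in bond order that O3-C9 has made and the synchronicity, all at the transition state.

Where on the path does the saddle point stand? The transition state is central in both members.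

Where does each step end? The trifluoromethyl member closes to `CO[C@H:9]1[CH2:2][O:4][N:5](C(F)(F)F)[O:3]1` and the methoxycarbonyl member to `COC(=O)[N:5]1[O:4][CH2:2][C@H:9](OC)[O:3]1`, each with its group still on N5. The reaction energy in electronic energy between the separate, relaxed molecules of the two sides at ωB97M-V/def2-TZVP//B3LYP-D3(BJ)/def2-SVP in the gas phase for the trifluoromethyl member, -23.5 kcal/mol, is higher than that for the methoxycarbonyl member, -25.4 kcal/mol.

The last question is how the two barriers look on the footing of the geometries themselves. The barrier in electronic energy above the separated molecules at B3LYP-D3(BJ)/def2-SVP in the gas phase for the trifluoromethyl member, 14.4 kcal/mol, is lower than that for the methoxycarbonyl member, 17.2 kcal/mol.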